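Take `N1(C(C)C)CC[N:9](C(C)C)[C@H](C1)CC1NCCN=1.[CH3:2][Br:7]>>CC(C)N1CC[N@@+:9](C(C)C)([CH3:2])[C@@H](CC2=NCCN2)C1.[Br-:7]` and look at what surrounds the two reacting centres. N9 is a ring nitrogen that carries an isopropyl group, and one ring neighbour of N9 is a carbon bearing a methylene link to a second ring, the one with a carbon-nitrogen double bond. The other nitrogen of the first ring carries an isopropyl group too and is unchanged as drawn. C2 is the carbon of a plain methyl group, with only hydrogens beside Br7. On the right of the arrow N9 bears a positive charge and four carbon groups, and bromide stands alone. As drawn, the step is a halide displacement at carbon by a tertiary amine. N9-C2 forms and C2-Br7 breaks in the same step.

A chemist wants one figure for a step like this, and a single saddle point offers several. How high is it? In which kind of energy, and counted from what?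

For this step, numbers mean gas-phase electronic energy, measured from the isolated molecules, if nothing else is said. Both energies and geometries were computed with OrbMol v2, which is a neural network potential. This step carries a barrier of 22.2 kcal/mol, in electronic energy, above the separated molecules. A single initial conformer underlies the barrier.

What happens to that figure when the bare electronic energy gives way to free energy? Treating low modes after Grimme means placing each vibration's entropy between that of a harmonic oscillator and that of a free rotor, with the softer vibrations nearer the rotor, while zero-point energy and enthalpy stay harmonic. On the scale of free energy (low modes treated after Grimme, at 298 K and 1 atm), the barrier from the separate molecules is 13.9 kcal/mol above its value in electronic energy. The step now carries a barrier of 36.1 kcal/mol, in free energy, above the separate molecules.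

Now the zero. From where is the barrier counted: from the two molecules apart, or from the two partners lying in contact? Counting from the complex of both partners instead of the isolated molecules puts 3.5 kcal/mol on the electronic barrier. The same saddle point carries a barrier of 25.7 kcal/mol, in electronic energy, above the complex of the two partners. Beside it stands a barrier of 29.0 kcal/mol, in free energy, above the two partners' complex. The potential imitates ωB97M-V with def2-TZVPD.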